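`C[C:5]1=[C:4](c2cccc(C(F)(F)F)c2)[CH2:3]O[CH2:9]1`

A methyl group on C5 and a phenyl ring with a trifluoromethyl group at its meta position on C4 stand next to the two methylene carbons that react in `C[C:5]1=[C:4](c2cccc(C(F)(F)F)c2)[CH2:3]O[CH2:9]1>>C[c:5]1[c:4](-c2cccc(C(F)(F)F)c2)[cH:3]o[cH:9]1.[H][H]`.

The step drawn here, read from left to right, is a loss of dihydrogen from a five-membered ring (a 1,4-elimination across the ring).

What is the reactant? It is a neutral dihydrofuran, with no formal charge on any atom. Its five-membered ring holds C3, C4, C5, C9 and one oxygen atom. C4 and C5 are joined by the one carbon-carbon double bond of this ring. C3 and C9 are methylene carbons: C3 lies between the oxygen and C4, and C9 lies between the oxygen and C5. The ring oxygen therefore links the two methylene carbons, and it bears no hydrogen.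

Which hydrogens are involved? Of the four hydrogens on the two methylene carbons, two react: H3 on C3 and H9 on C9. H3-C3 breaks and C9-H9 breaks. These are the two bonds that break in this step. H3-H9 forms, and it is the one bond that forms. The dihydrogen it makes leaves as the second product.

What becomes of the ring? C3-C4 rises to a double bond, C5-C9 rises to a double bond, and C4-C5 drops to a single bond. The product is a furan with two carbon-carbon double bonds in its ring, and C3 and C9 each bear one hydrogen. The methyl group and the substituted phenyl ring take no part in the bond changes.

Counted from the reactant at its lowest located minimum: electronic energies, gas phase, geometries from B3LYP-D3(BJ)/def2-SVP throughout.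

-1.3 kcal/mol: by so much this step's barrier moves from B3LYP/def2-SVP, 52.4 kcal/mol, to B3LYP-D3(BJ)/def2-SVP, 51.1 kcal/mol. Eight of ten of the 149 steps of its class computed alike show a move between -2.1 kcal/mol and -0.9 kcal/mol, with a median of -1.5 kcal/mol: this step lies inside that span. In eight of ten or more of these steps the class's median, added to the barrier at B3LYP/def2-SVP, gave the barrier at B3LYP-D3(BJ)/def2-SVP to within 0.6 kcal/mol: on a next step of the class computed alike allow for that much. For this step too the sum came within the allowance: 50.9 kcal/mol, 0.2 kcal/mol from its barrier at B3LYP-D3(BJ)/def2-SVP.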